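`CC(=O)c1ccc([C:10](=[O:5])[CH:8]=[C:1]=[O:6])cc1.C[C:7]#[CH:3]`

The question is what a methoxy group in place of a methyl group on C7 does to the barrier of the ring closure `CC(=O)c1ccc([C:10](=[O:5])[CH:8]=[C:1]=[O:6])cc1.C[C:7]#[CH:3]>>CC(=O)c1ccc(-[c:10]2[o:5][c:7](C)[cH:3][c:1](=[O:6])[cH:8]2)cc1`. As drawn, the group in question sits directly on C7, one of the two alkyne carbons, and C7 is an atom that gains a bond: O5-C7 forms here. The other alkyne carbon, C3, bears hydrogen, and C1-C3 forms there. O5 is the carbonyl oxygen on C10, C1 is the central ketene carbon next to C8, and C10 carries the aryl ring with its acetyl group. The methyl member starts from the alkyne `C#CC`, the methoxy member from `C#COC`, and the other reactant, `CC(=O)c1ccc(C(=O)C=C=O)cc1`, is the same in both.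

The forecaster reasoned that O5, C10, C8 and C1 would form a strongly electron-poor diene and that the barrier should depend on how well the alkyne could donate density into it. It reasoned that the methoxy oxygen on C7 should push density onto C3 and leave C7 electron-poor. That polarisation would suit both new bonds, with C3 attacking C1 and O5 closing onto C7. The methyl group was thought to be a weak donor with the same sense of polarisation. The forecaster concluded that the methoxy member would have the lower barrier and guessed the size of the gap.

Energies are given in electronic energy at ωB97M-V/def2-TZVP//B3LYP-D3(BJ)/def2-SVP in the gas phase, unless something else is named, and a barrier is counted from the separated molecules. The blind forecast that the methoxy member would have the lower barrier holds: the barrier in electronic energy above the separated molecules at ωB97M-V/def2-TZVP//B3LYP-D3(BJ)/def2-SVP in the gas phase for the methyl member, 19.6 kcal/mol, is higher than that for the methoxy member, 9.5 kcal/mol. As to the gap, the blind forecast of 6.0 kcal/mol for the gap by which the methoxy member would lie below the other, both barriers taken in electronic energy above the separated molecules at ωB97M-V/def2-TZVP//B3LYP-D3(BJ)/def2-SVP in the gas phase, came out 4.1 kcal/mol too small. From one member to the other, the barrier in electronic energy above the separated molecules at ωB97M-V/def2-TZVP//B3LYP-D3(BJ)/def2-SVP in the gas phase of the methoxy member lies 10.1 kcal/mol below that of the methyl member. The level used for the geometries has its own barriers: the barrier in electronic energy above the separated molecules at B3LYP-D3(BJ)/def2-SVP in the gas phase for the methoxy member, 2.6 kcal/mol, is lower than that for the methyl member, 12.0 kcal/mol.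

Bond orders are Wiberg bond orders in the IAO basis and charges are IAO charges, at B3LYP-D3(BJ)/def2-SVP. The bond to ask about next is O5-C7, on the carbon that bears the group. The share of its change in bond order that O5-C7 has made at the transition state of the methyl member, 11%, is larger than that at the transition state of the methoxy member, 2%. The bond at the other alkyne carbon is C1-C3, and the share of its change in bond order that C1-C3 has made at the transition state of the methyl member, 37%, is larger than that at the transition state of the methoxy member, 27%. Within each member, at the transition state of the methyl member, O5-C7 is less advanced than C1-C3, and at the transition state of the methoxy member, O5-C7 is less advanced than C1-C3. The transition state is early in both members.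

At the end of the step stands the product, `CC(=O)c1ccc(-c2cc(=O)cc(C)o2)cc1` for the methyl member and `COc1cc(=O)cc(-c2ccc(C(C)=O)cc2)o1` for the methoxy member. The reaction energy in electronic energy between the separate, relaxed molecules of the two sides at ωB97M-V/def2-TZVP//B3LYP-D3(BJ)/def2-SVP in the gas phase for the methoxy member, -70.9 kcal/mol, is lower than that for the methyl member, -57.6 kcal/mol.

The charges on the reacting carbons come next. The charge on C1 at the transition state of the methyl member, 0.43 e, and that at the transition state of the methoxy member, 0.44 e, are about the same. For C7, the charge on C7 at the transition state of the methoxy member, 0.27 e, is more positive than that at the transition state of the methyl member, 0.16 e. The charge on C3 at the transition state of the methoxy member, -0.32 e, is more negative than that at the transition state of the methyl member, -0.26 e. Does the charge on C3 go along with the barrier in this pair?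

In this pair the lower barrier in electronic energy above the separated molecules at ωB97M-V/def2-TZVP//B3LYP-D3(BJ)/def2-SVP in the gas phase goes with the more negative charge on C3 at the transition state.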